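`C/[N+:7]([CH2-:1])=[CH:2]\c1ccc([N+](=O)[O-])cc1.[CH:5]#[CH:9]>>C[N:7]1[CH2:1][CH:9]=[CH:5][C@H:2]1c1ccc([N+](=O)[O-])cc1`

`C/[N+:7]([CH2-:1])=[CH:2]\[C:6](C)=O.[CH:5]#[CH:9]>>C[N:7]1[CH2:1][CH:9]=[CH:5][C@H:2]1[C:6](C)=O`

One class holds both reactions shown: taken from left to right as drawn, either one is a 1,3-dipolar cycloaddition of an azomethine ylide to an alkyne.

Both reactions use the same alkyne, C5 and C9 with one hydrogen each, and the same three-atom ylide core: a methylene end C1, a nitrogen N7 carrying a methyl group, and C2 with one hydrogen. On the left-hand side of each reaction stand these two separate molecules. N7 has the formal plus charge, C1 has the formal minus charge, and N7 has a double bond to C2. On the right-hand side of each stands one neutral molecule with a five-membered ring of N7, C1, C9, C5 and C2.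

In both reactions the right-hand side has two bonds that the left-hand side lacks: C2-C5 and C1-C9, one at each end of the alkyne. C5-C9 is a triple bond on the left and a double bond on the right. The carbon-nitrogen double bond at C2 is a single bond on the right, and the two formal charges are gone.

The one group that differs stands on C2. In the 4-nitrophenyl member it is a benzene ring, with the nitro group on the ring carbon opposite the link to C2. In the acetyl member it is the carbonyl carbon C6, carrying a methyl group and an oxygen. On each side the group is bonded directly to C2, an atom with a new bond: on the left C2 is the carbon doubly bonded to N7, and on the right it is the ring carbon between N7 and C5.

The level B3LYP-D3(BJ)/def2-SVP and electronic energy are common to the four reaction energies; two reaction energies within 1.0 kcal/mol of each other are too close to call; otherwise the more negative one is named as the lower; for both members the reaction energy is taken between the separate, relaxed molecules of the two sides, right-hand side less left-hand side; the structures of reactants and products were optimised once, in the gas phase, and both media use them. The 4-nitrophenyl member has a reaction energy of -81.5 kcal/mol in the gas phase, the acetyl member one of -72.3 kcal/mol; the difference comes to 9.2 kcal/mol, and the lower value belongs to the 4-nitrophenyl member. The reaction energies in a conductor-like polarizable continuum model of acetonitrile are -73.5 kcal/mol (the 4-nitrophenyl member) and -66.9 kcal/mol (the acetyl member): a difference of 6.6 kcal/mol, and the 4-nitrophenyl member lies lower. The acetyl member's reaction energy less the 4-nitrophenyl member's equals the energy of an exchange on paper, in which the acetyl member's reaction runs forwards and the 4-nitrophenyl member's backwards. As the medium changes, the 4-nitrophenyl member's reaction energy shifts by +8.0 kcal/mol, the acetyl member's by +5.4 kcal/mol; the difference was +9.2 kcal/mol and becomes +6.6 kcal/mol: a change of 2.6 kcal/mol. From 374 reactions of this class 545 pairs were formed and counted: one reaction energy shifts by 4.2 kcal/mol and a pair's difference by 0.8 kcal/mol (median sizes); in eight pairs out of ten the difference changes by 1.5 kcal/mol at most; for the 468 pairs that can be ranked in the gas phase, the ranking in the conductor-like model of acetonitrile is the same in 444, reversed in none and too close to call in 24; that count includes this pair. Given a further pair from this class, take the difference as it stands in the gas phase and use that value in the conductor-like model of acetonitrile: eight pairs out of ten stay within 1.5 kcal/mol; in 444 of the 468 ranked pairs the lower member stays the same; one reaction energy alone shifts by 4.2 kcal/mol in the median, at least double the 0.8 kcal/mol of a difference; what is measured is the change of medium, not the error of the continuum model. Held against that rule, this pair's difference changes by 2.6 kcal/mol, outside the rule's 1.5 kcal/mol; the ranking is the same both times: the 4-nitrophenyl member lies lower in the gas phase and in the conductor-like model of acetonitrile.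

How often such an estimate holds was counted on some computed cases of the class; for further cases it may hold less often.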